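A: Start with the drawn ring of `CCC[CH2:2][c:5]1[n:3][o:8][c:6](=O)[o:4]1`: five atoms, C5, N3, O8, C6 and O4. C6 carries a carbonyl oxygen, and C5 carries a butyl chain through its methylene carbon C2.

B: What comes out of it?

A: `CCC[CH2:2][N:3]=[C:5]=[O:4]` and `O=[C:6]=[O:8]`. The butyl chain ends up on nitrogen: C2-N3 forms and C2-C5 breaks. In the ring, N3-O8 breaks and C6-O4 breaks as well.

B: What becomes of the remaining ring bonds?

A: C5 keeps N3 and O4, and C5-O4 rises to a double bond. C6 keeps O8 and its carbonyl oxygen, and O8-C6 rises to a double bond. The three carbons at the far end of the chain carry no change at all.

B: Where do the structures come from?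

A: The saddle point and the minima on both sides were optimised at B3LYP-D3(BJ)/def2-SVP. Every other level is a single point on those geometries.

B: How high is the saddle point where it was found? How far does that number differ at the other levels? And what lies between the two sides of the step?

A: The level is B3LYP-D3(BJ)/def2-SVP in the gas phase and the energies are given in electronic energy, unless something else is named; a barrier is counted from the reactant at its lowest located minimum. For this step the calculation finds a barrier in electronic energy above the reactant at its lowest located minimum at B3LYP-D3(BJ)/def2-SVP in the gas phase that comes to 38.3 kcal/mol.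

B: And with B3LYP/6-31G(d)?

A: On those geometries the step has a barrier in electronic energy above the reactant at its lowest located minimum at B3LYP/6-31G(d)//B3LYP-D3(BJ)/def2-SVP in the gas phase that comes to 38.4 kcal/mol.

B: And the third level?

A: Here the computed step has a barrier in electronic energy above the reactant at its lowest located minimum at ωB97X-D/def2-TZVP//B3LYP-D3(BJ)/def2-SVP in the gas phase that comes to 42.9 kcal/mol.

B: Now the two ends of the step, the ring on one side and the two products on the other.

A: The calculation assigns this step a -38.8 kcal/mol reaction energy in electronic energy between the separate, relaxed molecules of the two sides at B3LYP-D3(BJ)/def2-SVP in the gas phase. Beside it stand a -37.5 kcal/mol reaction energy in electronic energy between the separate, relaxed molecules of the two sides at B3LYP/6-31G(d)//B3LYP-D3(BJ)/def2-SVP in the gas phase and a -39.8 kcal/mol reaction energy in electronic energy between the separate, relaxed molecules of the two sides at ωB97X-D/def2-TZVP//B3LYP-D3(BJ)/def2-SVP in the gas phase.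

B: Back to the saddle point. What are the shifts, taken in the same order?

A: In electronic energy in the gas phase, the change from B3LYP-D3(BJ)/def2-SVP to B3LYP/6-31G(d)//B3LYP-D3(BJ)/def2-SVP moves the barrier, counted from the reactant at its lowest located minimum, by 0.1 kcal/mol, which counts as about the same.

B: And the remaining one?

A: In electronic energy in the gas phase, the change from B3LYP-D3(BJ)/def2-SVP to ωB97X-D/def2-TZVP//B3LYP-D3(BJ)/def2-SVP raises the barrier, counted from the reactant at its lowest located minimum, by 4.6 kcal/mol.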